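In `C[C:6](=[CH2:5])[CH2:2][S@:8](C)=[N:9]C(=O)c1ccccc1F>>C[C:6]([CH2:5][N:9](C(=O)c1ccccc1F)[S:8]C)=[CH2:2]`, the bond C5-N9 has to be made and the bond C2-S8 has to be broken. As drawn, from left to right, this step is a [2,3] rearrangement of an allyl sulfilimine to an N-allyl sulfenamide. N9 starts on S8 and stays there, and in the product it also carries C5. C5-C6 and S8-N9 drop to single bonds and C6-C2 rises to a double bond.

How high is the saddle point between these two structures, and what separates the two ends? The saddle point and the minima on both sides were optimised at B3LYP-D3(BJ)/def2-SVP. The level is B3LYP-D3(BJ)/def2-SVP in the gas phase, the energies are given in electronic energy and a barrier is counted from the reactant at its lowest located minimum, unless something else is named. On these structures the step has a 13.5 kcal/mol barrier at B3LYP-D3(BJ)/def2-SVP in the gas phase, in electronic energy, above the reactant at its lowest located minimum. Its two ends are separated by a reaction energy of -26.3 kcal/mol at B3LYP-D3(BJ)/def2-SVP in the gas phase, in electronic energy, between the reactant and the product, each at its lowest located minimum.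

What does B3LYP-D3(BJ)/6-31G(d) give as a single point on the same saddle point and minima? The calculation finds a 13.7 kcal/mol barrier at B3LYP-D3(BJ)/6-31G(d)//B3LYP-D3(BJ)/def2-SVP in the gas phase, in electronic energy, above the reactant at its lowest located minimum. For the two ends, the value is a reaction energy of -23.6 kcal/mol at B3LYP-D3(BJ)/6-31G(d)//B3LYP-D3(BJ)/def2-SVP in the gas phase, in electronic energy, between the reactant and the product, each at its lowest located minimum. From B3LYP-D3(BJ)/def2-SVP to B3LYP-D3(BJ)/6-31G(d)//B3LYP-D3(BJ)/def2-SVP the barrier, counted from the reactant at its lowest located minimum, moves by 0.2 kcal/mol: the two values count as about the same; both barriers are in electronic energy in the gas phase.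

And with the basis set of B3LYP-D3(BJ)/def2-TZVP? The saddle point now stands at a 17.3 kcal/mol barrier at B3LYP-D3(BJ)/def2-TZVP//B3LYP-D3(BJ)/def2-SVP in the gas phase, in electronic energy, above the reactant at its lowest located minimum. The same pair of minima comes out with a reaction energy of -18.1 kcal/mol at B3LYP-D3(BJ)/def2-TZVP//B3LYP-D3(BJ)/def2-SVP in the gas phase, in electronic energy, between the reactant and the product, each at its lowest located minimum. From B3LYP-D3(BJ)/def2-SVP to B3LYP-D3(BJ)/def2-TZVP//B3LYP-D3(BJ)/def2-SVP the barrier, counted from the reactant at its lowest located minimum, rises by 3.8 kcal/mol; both barriers are in electronic energy in the gas phase.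

Which values belong to M06-2X/6-31G(d), a level with another functional on the basis set of the first single point? Here the step has a 19.9 kcal/mol barrier at M06-2X/6-31G(d)//B3LYP-D3(BJ)/def2-SVP in the gas phase, in electronic energy, above the reactant at its lowest located minimum. Reactant and product are separated by a reaction energy of -25.0 kcal/mol at M06-2X/6-31G(d)//B3LYP-D3(BJ)/def2-SVP in the gas phase, in electronic energy, between the reactant and the product, each at its lowest located minimum. From B3LYP-D3(BJ)/def2-SVP to M06-2X/6-31G(d)//B3LYP-D3(BJ)/def2-SVP the barrier, counted from the reactant at its lowest located minimum, rises by 6.4 kcal/mol; both barriers are in electronic energy in the gas phase.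

What of ωB97X-D/def2-SVP, which shares its basis set with the level of the geometry? These structures yield a 20.3 kcal/mol barrier at ωB97X-D/def2-SVP//B3LYP-D3(BJ)/def2-SVP in the gas phase, in electronic energy, above the reactant at its lowest located minimum. The two ends then stand apart by a reaction energy of -28.4 kcal/mol at ωB97X-D/def2-SVP//B3LYP-D3(BJ)/def2-SVP in the gas phase, in electronic energy, between the reactant and the product, each at its lowest located minimum. From B3LYP-D3(BJ)/def2-SVP to ωB97X-D/def2-SVP//B3LYP-D3(BJ)/def2-SVP the barrier, counted from the reactant at its lowest located minimum, rises by 6.8 kcal/mol; both barriers are in electronic energy in the gas phase.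

One level remains open: what does ωB97M-V/def2-TZVP give on the same saddle point and minima? The step comes out with a 24.8 kcal/mol barrier at ωB97M-V/def2-TZVP//B3LYP-D3(BJ)/def2-SVP in the gas phase, in electronic energy, above the reactant at its lowest located minimum. Between its two ends lies a reaction energy of -19.4 kcal/mol at ωB97M-V/def2-TZVP//B3LYP-D3(BJ)/def2-SVP in the gas phase, in electronic energy, between the reactant and the product, each at its lowest located minimum. From B3LYP-D3(BJ)/def2-SVP to ωB97M-V/def2-TZVP//B3LYP-D3(BJ)/def2-SVP the barrier, counted from the reactant at its lowest located minimum, rises by 11.3 kcal/mol; both barriers are in electronic energy in the gas phase.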